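The groups at the reacting atoms can be read off the drawing: `COC(=O)[C:7]1=[CH:4][C@H:6]2[C:3](=O)[O:10][C@@H:1]1[C:5](C)=[C:2]2C(F)(F)F>>COC(=O)[c:7]1[cH:4][cH:6][c:2](C(F)(F)F)[c:5](C)[cH:1]1.O=[C:3]=[O:10]`. As drawn, from left to right, this step is a retro-Diels-Alder loss of carbon dioxide from the bicyclic adduct of a 2-pyrone and an alkyne. The reactant `COC(=O)[C:7]1=[CH:4][C@H:6]2[C:3](=O)[O:10][C@@H:1]1[C:5](C)=[C:2]2C(F)(F)F` is a six-membered carbon ring, C7, C4, C6, C2, C5 and C1, spanned by a lactone bridge that runs from C6 through the carbonyl carbon C3 and the oxygen O10 to C1. C6 and C1 are the bridgeheads, and each carries one hydrogen. C6 has as ring neighbours C4, which carries a hydrogen, and C2, which carries the trifluoromethyl group. C1 has as ring neighbours C5, which carries a methyl group, and C7, which carries the methyl ester group. The ring holds two double bonds as drawn, C4-C7 and C2-C5. Two bonds break in this step, C6-C3 and C1-O10, and the whole bridge leaves as carbon dioxide, `O=[C:3]=[O:10]`, in which O10-C3 rises to a double bond. What stays is `COC(=O)[c:7]1[cH:4][cH:6][c:2](C(F)(F)F)[c:5](C)[cH:1]1`, a benzene ring in which C6 and C1 each bear a hydrogen and nothing of the bridge. In that ring C6-C4, C6-C2, C7-C1 and C1-C5 gain double-bond character. Barriers from the reactant at its lowest located minimum, in electronic energy, in the gas phase, on geometries optimised at B3LYP-D3(BJ)/def2-SVP. At B3LYP/def2-SVP this step's barrier is 17.4 kcal/mol, at B3LYP-D3(BJ)/def2-SVP 17.1 kcal/mol: a move by -0.3 kcal/mol. Among the 357 steps of its class computed alike the median move is -0.4 kcal/mol; between -0.7 kcal/mol and -0.1 kcal/mol lie eight of ten: this step lies inside that span. For a next step of this class computed alike, add the class's median to its barrier at B3LYP/def2-SVP and allow 0.3 kcal/mol either way for the barrier at B3LYP-D3(BJ)/def2-SVP: it held in eight of ten or more of these steps. Left as it stands, this step's 17.4 kcal/mol at B3LYP/def2-SVP lies 0.3 kcal/mol from its barrier at B3LYP-D3(BJ)/def2-SVP; the class's median added gives a sum of 17.0 kcal/mol, 0.1 kcal/mol away: within the allowance. This step belongs to the 357 steps counted.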